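The bonds at stake can be read from the reaction as drawn: `CO/[C:1](=[N:5]\C)[N-:4][N+:6]#[C:9]c1cc(F)cc(F)c1>>CO[c:1]1[n:5](C)[c:9](-c2cc(F)cc(F)c2)[n:6][n:4]1`. One new bond forms, C9-N5, and no bond is marked as breaking. In the drawn product N4-C1 rises to a double bond and C1-N5 drops to a single bond, while C9-N6, triple in the reactant, becomes a bond of the new ring. The reactant carries a formal negative charge on N4 and a formal positive charge on N6; the drawn product carries neither. The product holds a five-membered ring, with the methoxy group, the methyl group on nitrogen and the difluorophenyl group as its substituents.

As drawn, from left to right, this step is a ring closure of an N-imidoyl nitrile imine to a 4H-1,2,4-triazole.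

How high is the barrier of this step? One saddle point can be quoted as several numbers, so which kind of energy is being quoted, and from which starting point is it counted? The bare electronic energy comes first. The level is ωB97M-V/def2-TZVP//B3LYP-D3(BJ)/def2-SVP in the gas phase, the energies are given in electronic energy and a barrier is counted from the reactant at its lowest located minimum, unless something else is named. On that footing the saddle point stands at a barrier of 4.8 kcal/mol at ωB97M-V/def2-TZVP//B3LYP-D3(BJ)/def2-SVP in the gas phase, in electronic energy, above the reactant at its lowest located minimum.

Zero-point energy enters next, with a barrier of 4.4 kcal/mol at ωB97M-V/def2-TZVP//B3LYP-D3(BJ)/def2-SVP in the gas phase, in electronic energy with zero-point energy, above the reactant at its lowest located minimum. Going from electronic energy to electronic energy with zero-point energy at B3LYP-D3(BJ)/def2-SVP in the gas phase moves the barrier, counted from the reactant at its lowest located minimum, by 0.4 kcal/mol: the two values count as about the same. Enthalpy is the following rung, where the calculation places a barrier of 3.9 kcal/mol at ωB97M-V/def2-TZVP//B3LYP-D3(BJ)/def2-SVP in the gas phase, in enthalpy, above the reactant at its lowest located minimum. Going from electronic energy to enthalpy at B3LYP-D3(BJ)/def2-SVP in the gas phase moves the barrier, counted from the reactant at its lowest located minimum, by 0.9 kcal/mol: the two values count as about the same.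

The free energy of activation is the difference in Gibbs free energy between the transition state and the reactant, the quantity that enters the rate expression of transition state theory. With harmonic modes the step carries a barrier of 5.3 kcal/mol at ωB97M-V/def2-TZVP//B3LYP-D3(BJ)/def2-SVP in the gas phase, in free energy (harmonic, 1 atm), above the reactant at its lowest located minimum. Going from electronic energy to free energy (harmonic, 1 atm) at B3LYP-D3(BJ)/def2-SVP in the gas phase moves the barrier, counted from the reactant at its lowest located minimum, by 0.5 kcal/mol: the two values count as about the same. The low modes can also be treated after Grimme, and that treatment leads to a barrier of 5.1 kcal/mol at ωB97M-V/def2-TZVP//B3LYP-D3(BJ)/def2-SVP in the gas phase, in free energy (low modes after Grimme, 1 atm), above the reactant at its lowest located minimum. Going from electronic energy to free energy (low modes after Grimme, 1 atm) at B3LYP-D3(BJ)/def2-SVP in the gas phase moves the barrier, counted from the reactant at its lowest located minimum, by 0.3 kcal/mol: the two values count as about the same. The standard state is the remaining choice on this ladder. Harmonic modes at the other standard state give a barrier of 5.3 kcal/mol at ωB97M-V/def2-TZVP//B3LYP-D3(BJ)/def2-SVP in the gas phase, in free energy (harmonic, 1 M), above the reactant at its lowest located minimum. Low modes after Grimme at that state give a barrier of 5.1 kcal/mol at ωB97M-V/def2-TZVP//B3LYP-D3(BJ)/def2-SVP in the gas phase, in free energy (low modes after Grimme, 1 M), above the reactant at its lowest located minimum.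

From where is all of this counted? Every barrier so far takes the reactant at its lowest located minimum as its zero. The minimum at the reactant end of the path is a starting point of its own, and from it the calculation reaches a barrier of 4.7 kcal/mol at ωB97M-V/def2-TZVP//B3LYP-D3(BJ)/def2-SVP in the gas phase, in electronic energy, above the minimum at the reactant end of the path.

Where does the step lead? The step has a reaction energy of -59.9 kcal/mol at ωB97M-V/def2-TZVP//B3LYP-D3(BJ)/def2-SVP in the gas phase, in electronic energy, between the minima at the two ends of the path. The step shows a reaction energy of -52.0 kcal/mol at B3LYP-D3(BJ)/def2-SVP in the gas phase, in electronic energy, between the minima at the two ends of the path.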